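`CCC=[C:7]=[O:5].CC(C)(C)[CH:6]=[C:4]=O`

The bonds at stake are C6-C7, C4-O5, C6-C4 and C7-O5, in the reaction `CCC=[C:7]=[O:5].CC(C)(C)[CH:6]=[C:4]=O>>CC/C=[C:7]1/[O:5][C:4](=O)[C@H:6]1C(C)(C)C`.

The step drawn here, read from left to right, is a [2+2] cycloaddition of two ketenes to a 4-alkylidene beta-lactone (the diketene type).

What are the two molecules on the left? In `CCC=[C:7]=[O:5]`, C7 is the central ketene carbon, double-bonded to O5 on one side and, on the other, to a carbon bearing an ethyl group and a hydrogen. In `CC(C)(C)[CH:6]=[C:4]=O`, C4 is the central ketene carbon, double-bonded to an unlabelled oxygen and to C6, and C6 carries a hydrogen and a tert-butyl group.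

What stands on the right? The product is one molecule, `CC/C=[C:7]1/[O:5][C:4](=O)[C@H:6]1C(C)(C)C`, built on a four-membered ring of three carbons and one oxygen.

Which bonds are new, and which are gone? C6-C7 is a new bond, joining the substituted end of one ketene to the central carbon of the other. C4-O5 is a new bond, and it closes the ring. C6-C4 drops to a single bond, and C7-O5 drops to a single bond. The drawing has no bond that breaks outright.

What sits at the reacting atoms in the product? O5 is the ring oxygen, bonded to C4 and C7. C7 carries, outside the ring, a double bond to the carbon with the ethyl group. C4 is the carbonyl carbon of the ring. C6 bears the hydrogen and the tert-butyl group, and it is a stereocentre, drawn with one configuration.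

Both levels are run on one set of geometries, from B3LYP-D3(BJ)/def2-SVP; electronic energies in the gas phase are used throughout; reaction energies are differences between the separate, relaxed molecules of the two sides.

This step's reaction energy is -30.5 kcal/mol at M06-2X/def2-TZVP and -32.5 kcal/mol at ωB97M-V/def2-TZVP: the reaction energy shifts by -2.0 kcal/mol.

In this class, with 134 steps counted, the median shift is -1.9 kcal/mol, with eight of ten between -2.5 kcal/mol and -1.3 kcal/mol; this step is not among those counted; it lies inside that span.

For a further step in this class, the reaction energy at ωB97M-V/def2-TZVP is estimated as the one at M06-2X/def2-TZVP less 1.9 kcal/mol; 0.6 kcal/mol is the margin (how far that span reaches from its median); the margin is on the shift between the two levels alone, not on how accurate either level is.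

For this step the rule yields -30.5 kcal/mol less 1.9 kcal/mol, that is -32.4 kcal/mol, where ωB97M-V/def2-TZVP gives -32.5 kcal/mol, 0.1 kcal/mol away, inside the margin.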